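`Cl/[CH:2]=[CH:9]/[CH:7]=[CH2:3].CC(=O)OC[CH:1]=[O:8]`

Start with what hangs on the reacting atoms. The diene has a chlorine on C2, at one of its two ends, while the other end, C3, is a bare methylene. C9 and C7 are its inner carbons. In the aldehyde, C1 carries the acetoxymethyl group and is double-bonded to O8. The whole change as drawn is `Cl/[CH:2]=[CH:9]/[CH:7]=[CH2:3].CC(=O)OC[CH:1]=[O:8]>>CC(=O)OC[C@H:1]1[C@H:2](Cl)[CH:9]=[CH:7][CH2:3][O:8]1`.

The step drawn here, read from left to right, is a hetero-Diels-Alder reaction of a diene with a heterodienophile.

Two new bonds form, C2-C1 and C3-O8, and a six-membered ring closes. C9-C7 rises to a double bond. C2-C9 drops to a single bond, C7-C3 drops to a single bond, and C1-O8 drops to a single bond. The path studied here is the exo one.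

How hard should that be? The forecaster reasoned that a carbonyl group would be a poor partner for a plain diene. It thought the carbon-oxygen double bond too strong and the orbitals of the two partners poorly matched. The forecaster judged that the chlorine would neither strongly help nor strongly hinder the diene. The forecaster reasoned that turning two pi bonds into two single bonds and a ring should release energy. It expected less release than in an all-carbon case since the carbon-oxygen pi bond given up is strong.

Now for real energies: what follows is electronic energy at ωB97M-V/def2-TZVP on geometries from B3LYP-D3(BJ)/def2-SVP in the gas phase, with each barrier counted from the separated molecules, wherever nothing else is named. The climb to the saddle point comes out as a 26.0 kcal/mol barrier at ωB97M-V/def2-TZVP//B3LYP-D3(BJ)/def2-SVP in the gas phase, in electronic energy, above the separated molecules.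

The blind forecast of 31.0 kcal/mol for the barrier in electronic energy above the separated molecules at ωB97M-V/def2-TZVP//B3LYP-D3(BJ)/def2-SVP in the gas phase lies 5.0 kcal/mol over the calculated value.

The partners can also be taken as already paired up, and that starting point gives a 29.3 kcal/mol barrier at ωB97M-V/def2-TZVP//B3LYP-D3(BJ)/def2-SVP in the gas phase, in electronic energy, above the complex of the two partners. For the geometry's own method, counted from the complex of the two partners the barrier in electronic energy at B3LYP-D3(BJ)/def2-SVP in the gas phase is 6.3 kcal/mol higher than counted from the separated molecules.

Keep basis-set superposition in mind: with a double-zeta basis, partners that sit close use each other's basis functions, so the complex and the saddle point both come out a few kcal/mol too low relative to the separated molecules.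

Next, keep the structures and change the method.

Level after level on the same structures (the saddle point and the minima on both sides, from B3LYP-D3(BJ)/def2-SVP), the barrier in electronic energy above the separated molecules in the gas phase reads 18.7 kcal/mol at B3LYP-D3(BJ)/def2-SVP, 18.5 kcal/mol at B3LYP-D3(BJ)/6-31G(d), 23.6 kcal/mol at B3LYP-D3(BJ)/def2-TZVP, 23.9 kcal/mol at M06-2X/6-311+G(d,p) and 26.0 kcal/mol at ωB97M-V/def2-TZVP.

Each of these can be set against the method that made the geometries. For the first pair, from B3LYP-D3(BJ)/def2-SVP to B3LYP-D3(BJ)/6-31G(d)//B3LYP-D3(BJ)/def2-SVP the barrier, counted from the separated molecules, moves by 0.2 kcal/mol: the two values count as about the same; both barriers are in electronic energy in the gas phase. Going to the third entry, from B3LYP-D3(BJ)/def2-SVP to B3LYP-D3(BJ)/def2-TZVP//B3LYP-D3(BJ)/def2-SVP the barrier, counted from the separated molecules, rises by 4.9 kcal/mol; both barriers are in electronic energy in the gas phase. The fourth entry completes the comparison: from B3LYP-D3(BJ)/def2-SVP to M06-2X/6-311+G(d,p)//B3LYP-D3(BJ)/def2-SVP the barrier, counted from the separated molecules, rises by 5.2 kcal/mol; both barriers are in electronic energy in the gas phase.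

That leaves the far end of the path, the finished ring. The path ends with a -19.3 kcal/mol reaction energy at ωB97M-V/def2-TZVP//B3LYP-D3(BJ)/def2-SVP in the gas phase, in electronic energy, between the minima at the two ends of the path. The geometry's own method has a -17.0 kcal/mol reaction energy at B3LYP-D3(BJ)/def2-SVP in the gas phase, in electronic energy, between the minima at the two ends of the path. The separate molecules show a -28.5 kcal/mol reaction energy at ωB97M-V/def2-TZVP//B3LYP-D3(BJ)/def2-SVP in the gas phase, in electronic energy, between the separate, relaxed molecules of the two sides.

The blind forecast of -16.0 kcal/mol for the reaction energy in electronic energy between the separate, relaxed molecules of the two sides at ωB97M-V/def2-TZVP//B3LYP-D3(BJ)/def2-SVP in the gas phase lies 12.5 kcal/mol over the calculated value.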